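`COc1cccc[c:3]1[C:9](=O)[N:2]=[N+:4]=[N-:6]>>COc1cccc[c:3]1[N:2]=[C:9]=O.[N:4]#[N:6]`

`N#Cc1cc[c:3]([C:9](=O)[N:2]=[N+:4]=[N-:6])cc1>>N#Cc1cc[c:3]([N:2]=[C:9]=O)cc1.[N:4]#[N:6]`

The pair shown is made of two reactions of a single class: from left to right as drawn, a Curtius rearrangement each time.

The single change between the two reactions is the aryl group: a 2-methoxyphenyl ring in the 2-methoxyphenyl member and a 4-cyanophenyl ring in the 4-cyanophenyl member. Each left-hand side is one molecule, an aroyl azide, in which the ring carbon C3 is bonded to the carbonyl carbon C9, and C9 to N2, the start of the chain of nitrogen atoms N2, N4 and N6. Each right-hand side is two molecules, an aryl isocyanate and dinitrogen. In both reactions, C3-N2 is the new bond, while C3-C9 and N2-N4 are lost. C9-N2 rises to a double bond, and N4-N6, drawn double on the left, is the triple bond of dinitrogen on the right. The aryl group is attached through C3, itself an atom whose bonds change: it stands on C9 on the left and on N2 on the right. In the 2-methoxyphenyl member, the methoxy group sits on the ring carbon next to C3. In the 4-cyanophenyl member, the cyano group sits on the ring carbon opposite C3, three ring bonds away.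

Structures are not part of the comparison: reactants and products are the gas-phase ones in both media; two reaction energies within 1.0 kcal/mol of each other are too close to call; otherwise the more negative one is named as the lower; both reaction energies are defined alike: the difference between the separate, relaxed molecules of the two sides, with the left-hand side subtracted; the level B3LYP-D3(BJ)/def2-SVP and electronic energy are common to the four reaction energies. Taken in the gas phase, the reaction energy is -49.5 kcal/mol in the 2-methoxyphenyl member's case and -45.1 kcal/mol in the 4-cyanophenyl member's: the 2-methoxyphenyl member is lower in reaction energy by 4.4 kcal/mol. The 2-methoxyphenyl member's reaction energy in a conductor-like polarizable continuum model of acetonitrile amounts to -47.4 kcal/mol, the 4-cyanophenyl member's to -45.0 kcal/mol, so that the 2-methoxyphenyl member lies 2.4 kcal/mol lower. The difference, the 4-cyanophenyl member's reaction energy less the 2-methoxyphenyl member's, is itself a reaction energy: that of a formal exchange, the 4-cyanophenyl member's reaction run forwards and the 2-methoxyphenyl member's run backwards. On going from the gas phase to the conductor-like model of acetonitrile the reaction energy of the 2-methoxyphenyl member shifts by +2.1 kcal/mol, the one of the 4-cyanophenyl member by +0.1 kcal/mol; that takes the difference from +4.4 kcal/mol to +2.4 kcal/mol: a change of 2.0 kcal/mol. Within the class (297 counted pairs from 203 reactions), by size, reaction energies shift by 0.6 kcal/mol in the median and differences change by 0.4 kcal/mol; eight in ten differences change by no more than 0.9 kcal/mol; 148 pairs can be ranked in the gas phase, and in the conductor-like model of acetonitrile the ranking is unchanged in 124, reversed in none and lost, as too close, in 24; this pair is part of that count. On a further pair from this class, take the difference in the conductor-like model of acetonitrile to be its value in the gas phase: within 0.9 kcal/mol of that value eight times out of ten; the lower member stays the lower in 124 of 148 pairs that can be ranked; one reaction energy alone shifts by 0.6 kcal/mol in the median, more than the 0.4 kcal/mol of a difference but short of double; agreement between the two settings is counted; the accuracy of the continuum model is a separate matter. This pair: a change of 2.0 kcal/mol in the difference, outside the 0.9 kcal/mol that covers eight pairs in ten; in the gas phase as in the conductor-like model of acetonitrile, the lower reaction energy belongs to the 2-methoxyphenyl member.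

How often such an estimate holds was counted on some computed cases of the class; for further cases it may hold less often.

On the same geometries the more reliable ωB97M-V/def2-TZVP gives gas-phase reaction energies of -59.0 kcal/mol for the 2-methoxyphenyl member and -54.0 kcal/mol for the 4-cyanophenyl member.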